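Which groups sit on or next to the reacting atoms in `[CH:7]#[N+:8][CH2-:5].CC(=O)[C:6]1=[CH:4]C(=O)C=CC1=O>>CC(=O)[C@:6]12C(=O)C=CC(=O)[C@H:4]1[CH2:5][N:8]=[CH:7]2`?

As drawn, from left to right, this step is a 1,3-dipolar cycloaddition of a nitrile ylide to an alkene.

The nitrile ylide has two reacting ends. C7 bears one hydrogen and the triple bond to nitrogen. C5 is a methylene end with the formal negative charge, and N8, between the two ends, has the formal positive charge.

What does its partner offer? The partner is a quinone: a six-membered ring with two ring carbonyl groups opposite each other. Its double bond C6-C4 holds the other two reacting atoms. C6 bears an acetyl group and stands next to one ring carbonyl; C4 bears one hydrogen and stands next to the other.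

Which bonds differ on the product side? Two bonds form: C7-C6 and C5-C4. The drawing shows no bond that breaks. C6-C4 drops to a single bond, and the carbon-nitrogen triple bond of the ylide appears as a double bond.

What is the product? It is one molecule without formal charges, with a five-membered ring fused to the six-membered ring. The new ring consists of C6, C4, C5, N8 and C7. C6 now has four carbon neighbours and no hydrogen, and C5 is a methylene group between C4 and N8.

Electronic energies in the gas phase are used throughout; the geometries come from B3LYP-D3(BJ)/def2-SVP and stay the same at both levels; each reaction energy is taken between the separate, relaxed molecules of the two sides.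

At B3LYP/def2-SVP this step's reaction energy is -58.2 kcal/mol; at B3LYP-D3(BJ)/def2-SVP it is -66.7 kcal/mol: the reaction energy shifts by -8.5 kcal/mol.

Among the 262 steps counted for this class, the shift has its median at -7.4 kcal/mol; -9.0 kcal/mol to -6.1 kcal/mol holds eight of ten; this step is among those counted and lies inside that span.

On a further step of the class, the reaction energy at B3LYP-D3(BJ)/def2-SVP is estimated as the one at B3LYP/def2-SVP less 7.4 kcal/mol, allowing 1.6 kcal/mol, as far as that span reaches from the median; the margin is on the shift between the two levels alone, not on how accurate either level is.

Worked on this step, -58.2 kcal/mol less 7.4 kcal/mol makes -65.6 kcal/mol, where B3LYP-D3(BJ)/def2-SVP gives -66.7 kcal/mol; the two values lie 1.1 kcal/mol apart, inside the margin. With the geometries unchanged, a better level, ωB97M-V/def2-TZVP, gives this step a reaction energy of -73.8 kcal/mol.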